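Student: What has to happen to the bonds in this step, and what does it cost?

Tutor: Everything begins with the drawing, `COC[C:5]1=[CH:3][CH2:1][S:6](=O)(=O)[C:8]1(C)C>>COC[C:5]([CH:3]=[CH2:1])=[C:8](C)C.O=[S:6]=O`. C1-S6 and C8-S6 break, and no bond forms between atoms that were apart. S6 leaves with its two oxygen atoms. In the same step, C1-C3 rises to a double bond, C5-C8 rises to a double bond, and C3-C5 drops to a single bond. The step drawn here, read from left to right, is a cheletropic loss of sulfur dioxide from a 3-sulfolene to a diene.

Now look at the groups. The ring of the reactant has five members. C1 is a methylene end, C8 carries two methyl groups, and C5 carries a methoxymethyl group. The two carbon atoms on S6 are therefore different, which leaves several questions open. How does the path run? How long are the two breaking bonds at the saddle point? How far has each one come?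

The path has a single stage. In the calculation, the path opens with a C1-S6 distance of 1.84 Å at the reactant end of the path and a C8-S6 distance of 1.88 Å. Next come 2.35 Å for C1-S6 and 2.42 Å for C8-S6 at the transition state.

Bond orders are Wiberg bond orders in the IAO basis and charges are IAO charges, at B3LYP-D3(BJ)/def2-SVP. The bond order of C1-S6 at the transition state, 0.32, and that of C8-S6, 0.28, are about the same. C1-S6 has covered 57% of the way to its product bond order at the transition state, and C8-S6 has covered 64% of the way to its product bond order.

What of the carbon frame between those two ends? Its three bonds stand at C1-C3 with a bond order of 1.40, C5-C8 with a bond order of 1.31 and C3-C5 with a bond order of 1.47.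

And the charge on sulfur, as its two bonds to carbon open? S6 shows a charge of 1.88 e on S6 at the reactant end of the path, then a charge of 1.46 e on S6 at the transition state.

Where between reactant and products does this point lie? The two breaking bonds have made 60% of their change in bond order on average, and the saddle point is late.

That leaves the energies, so how high is the climb? What follows is free energy (low modes after Grimme, 1 atm) at ωB97M-V/def2-TZVP on geometries from B3LYP-D3(BJ)/def2-SVP in the gas phase, with each barrier counted from the reactant at its lowest located minimum, wherever nothing else is named. The calculation gives a 35.7 kcal/mol barrier at ωB97M-V/def2-TZVP//B3LYP-D3(BJ)/def2-SVP in the gas phase, in free energy (low modes after Grimme, 1 atm), above the reactant at its lowest located minimum.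

And where does the step end, with the diene and sulfur dioxide apart? It closes with a 4.7 kcal/mol reaction energy at ωB97M-V/def2-TZVP//B3LYP-D3(BJ)/def2-SVP in the gas phase, in free energy (low modes after Grimme, 1 atm), between the separate, relaxed molecules of the two sides.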